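The propanoyl member: `CCC(=O)[C@H:2]1[CH2:8][C:9](C(F)(F)F)=[N:7]1>>CCC(=O)/[CH:2]=[N:7]/[C:9](C(F)(F)F)=[CH2:8]`

The tert-butoxy member: `CC(C)(C)O[C@@H:2]1[CH2:8][C:9](C(F)(F)F)=[N:7]1>>CC(C)(C)O/[CH:2]=[N:7]/[C:9](C(F)(F)F)=[CH2:8]`

Read from left to right, both reactions drawn here are of one class: each is a four-electron ring opening of a 1-azetine.

The one change between the two structures is the group on C2. The propanoyl member has a propanoyl group there, joined to C2 through its carbonyl carbon; the tert-butoxy member has a tert-butoxy group, joined to C2 through its oxygen. Everything else is shared. Each reactant is a four-membered ring of C2, C8, C9 and N7, with a double bond between C9 and N7. C8 is the ring methylene, C9 carries a trifluoromethyl group outside the ring, and C2 holds one hydrogen besides the changed group.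

The bond changes are the same in both members. C8-C2 breaks, and the ring opens. C9-N7 drops to a single bond. N7-C2 rises to a double bond, and C8-C9 rises to a double bond. The changed group sits directly on a reacting atom: C2 is one end of the breaking bond. The products are open chains running C2, N7, C9, C8, with a double bond at each end of the chain. C8 is a terminal methylene there, C9 still carries the trifluoromethyl group, and C2 still carries its hydrogen and the changed group.

A barrier means, for both members, the height above the reactant at its lowest located minimum; all barriers here are electronic energies from one level, B3LYP-D3(BJ)/def2-SVP; two barriers that lie 1.0 kcal/mol or less apart count as too close to call; one set of geometries, from the gas phase, serves both media.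

The propanoyl member comes to a barrier of 31.7 kcal/mol in the gas phase, the tert-butoxy member to one of 20.6 kcal/mol: the two lie 11.1 kcal/mol apart, and the tert-butoxy member has the lower barrier.

In a conductor-like polarizable continuum model of toluene the calculation gives 31.6 kcal/mol for the propanoyl member and 21.1 kcal/mol for the tert-butoxy member; between the two lies a gap of 10.5 kcal/mol, the tert-butoxy member being the lower.

The change from the gas phase to the conductor-like model of toluene moves the propanoyl member's barrier by -0.1 kcal/mol and the tert-butoxy member's by +0.5 kcal/mol; the gap between the two, counted as the tert-butoxy member's barrier less the propanoyl member's, changes from -11.1 kcal/mol to -10.5 kcal/mol, by 0.6 kcal/mol.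

Taking the counted pairs of the class together, 399 pairs of 336 reactions, by size, the median move is 0.2 kcal/mol for a barrier and 0.2 kcal/mol for a gap, and eight gaps of ten move by 0.5 kcal/mol or less; counted over the 266 pairs whose gap is called in the gas phase: the same order in the conductor-like model of toluene in 256, the other order in none, too close to call in 10; the count holds this pair too.

Turning to a further pair of the class, what the gap is in the gas phase serves as the estimate in the conductor-like model of toluene, and 0.5 kcal/mol is what eight of ten keep within; against a gap's 0.2 kcal/mol, a barrier's own median move is 0.2 kcal/mol: no more; none of these numbers says how accurate the continuum model is.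

This pair's gap moves by 0.6 kcal/mol, beyond the 0.5 kcal/mol that eight of ten keep; the pair's order holds: the tert-butoxy member has the lower barrier in the gas phase and in the conductor-like model of toluene.

How often such an estimate holds was counted on some computed cases of the class; for further cases it may hold less often.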